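Start with the two partners as drawn. The diene `[CH2:1]=[CH:9]/[CH:5]=[CH:6]/C` carries a methyl group on C6, while its other end, C1, is a plain methylene. The alkene `[CH2:2]=[CH:4][N+](=O)[O-]` carries the nitro group on C4, and C2 is again a plain methylene. In the product `C[C@@H:6]1[CH:5]=[CH:9][CH2:1][CH2:2][C@@H:4]1[N+](=O)[O-]` the methyl-bearing carbon is joined to the nitro-bearing carbon, and the two methylene ends are joined to each other. C1-C2 forms and C6-C4 forms. C1-C9, C5-C6 and C2-C4 each drop to a single bond, and C9-C5 rises to a double bond. A cyclohexene results. At the transition state the reacting atoms form a ring of six atoms, in the endo arrangement.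

How high is the barrier? And which number does a chemist mean when quoting it? A convention comes before any energy: the level is ωB97M-V/def2-TZVP//B3LYP-D3(BJ)/def2-SVP in the gas phase and the energies are given in electronic energy, unless something else is named; a barrier is counted from the separated molecules.

On that convention the climb comes out as a 14.0 kcal/mol barrier in electronic energy above the separated molecules at ωB97M-V/def2-TZVP//B3LYP-D3(BJ)/def2-SVP in the gas phase. What does the vibrational bookkeeping do to it? The next entry is a 16.1 kcal/mol barrier in electronic energy with zero-point energy above the separated molecules at ωB97M-V/def2-TZVP//B3LYP-D3(BJ)/def2-SVP in the gas phase. With thermal terms, the calculation gives a 15.1 kcal/mol barrier in enthalpy above the separated molecules at ωB97M-V/def2-TZVP//B3LYP-D3(BJ)/def2-SVP in the gas phase. The step to free energy is the one to watch: the same saddle point now stands for a 29.4 kcal/mol barrier in free energy (harmonic, 1 atm) above the separated molecules at ωB97M-V/def2-TZVP//B3LYP-D3(BJ)/def2-SVP in the gas phase.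

Soft vibrations can be handled in another way. In the treatment after Grimme, the entropy of each vibration is placed between that of a harmonic oscillator and that of a free rotor, moving toward the rotor as the vibration gets softer, while zero-point energy and enthalpy stay harmonic. Treated this way, the result is a 29.7 kcal/mol barrier in free energy (low modes after Grimme, 1 atm) above the separated molecules at ωB97M-V/def2-TZVP//B3LYP-D3(BJ)/def2-SVP in the gas phase.

Then there is the standard state. With the harmonic treatment, the computed value is a 27.5 kcal/mol barrier in free energy (harmonic, 1 M) above the separated molecules at ωB97M-V/def2-TZVP//B3LYP-D3(BJ)/def2-SVP in the gas phase. With the Grimme treatment, it is a 27.8 kcal/mol barrier in free energy (low modes after Grimme, 1 M) above the separated molecules at ωB97M-V/def2-TZVP//B3LYP-D3(BJ)/def2-SVP in the gas phase.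

From where is the count taken? With the other starting point, one finds a 15.6 kcal/mol barrier in electronic energy above the complex of the two partners at ωB97M-V/def2-TZVP//B3LYP-D3(BJ)/def2-SVP in the gas phase. For the same zero, the free-energy entry is a 19.6 kcal/mol barrier in free energy (harmonic, 1 M) above the complex of the two partners at ωB97M-V/def2-TZVP//B3LYP-D3(BJ)/def2-SVP in the gas phase.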